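The bonds to be made and broken are those of `O=[N+]([O-])c1ccc([C:9]#[N+:2][O-:3])cc1.C1[CH:4]=[CH:5]1>>O=[N+]([O-])c1ccc([C:9]2=[N:2][O:3][C@@H:5]3C[C@H:4]23)cc1`. As drawn, from left to right, this step is a 1,3-dipolar cycloaddition of a nitrile oxide to an alkene. Two bonds form, C9-C4 and O3-C5, and the drawing shows no bond gone outright.

On the left stand two molecules. One is an aromatic nitrile oxide, in which a benzene ring carries a nitro group and, para to it, C9. This carbon holds no hydrogen; it is bonded to the ring carbon and, by a triple bond, to N2. N2 carries a formal positive charge. O3, bonded to N2 alone, carries a formal negative charge. The other molecule is cyclopropene, a three-membered ring of C4, C5 and one methylene carbon, with a double bond between C4 and C5. Each of these two alkene carbons holds one hydrogen.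

On the right stands a single molecule, a fused bicycle. C4-C5 drops to a single bond. C9-N2 is drawn double on this side, and neither N2 nor O3 carries a formal charge. The new five-membered ring runs through C9, N2, O3, C5 and C4, and it shares C4-C5 with the three-membered ring. C9 has three neighbours here: the ring carbon of the aromatic group, N2 and C4. C4 is bonded to C9, C5, the methylene carbon and one hydrogen. C5 is bonded to O3, C4, the methylene carbon and one hydrogen. Both are drawn as stereocentres with a defined configuration.

Each reaction energy is taken between the separate, relaxed molecules of the two sides; both levels are run on one set of geometries, from B3LYP-D3(BJ)/def2-SVP; the energies are electronic, in the gas phase. The reaction energy of this step is -70.5 kcal/mol at B3LYP-D3(BJ)/def2-SVP, -77.1 kcal/mol at ωB97M-V/def2-TZVP; that is a shift of -6.6 kcal/mol. In this class, with 1,539 steps counted, shifts run from -9.6 kcal/mol to -5.8 kcal/mol in eight cases of ten, with a median of -7.2 kcal/mol; this step is among those counted and lies inside that span. With a further step of this class in hand, take 7.2 kcal/mol off its reaction energy at B3LYP-D3(BJ)/def2-SVP to estimate the one at ωB97M-V/def2-TZVP, allowing 2.4 kcal/mol (how far the span above reaches from its median); what the margin covers is the shift's spread among the counted steps, not the error of either level. Worked on this step, -70.5 kcal/mol less 7.2 kcal/mol makes -77.7 kcal/mol; the calculation at ωB97M-V/def2-TZVP has -77.1 kcal/mol; the difference, 0.6 kcal/mol, is inside the margin.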